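`COC(=O)[N-:9][N+:6](C)=[CH2:1].COC(=O)OC[C:5]#[CH:8]>>COC(=O)OC[C:5]1=[CH:8][N:9](C(=O)OC)[N:6](C)[CH2:1]1`

`C[N+:6](=[CH2:1])[N-:9]C(=O)C(F)(F)F.COC(=O)OC[C:5]#[CH:8]>>COC(=O)OC[C:5]1=[CH:8][N:9](C(=O)C(F)(F)F)[N:6](C)[CH2:1]1`

Taken from left to right as drawn, each of the two reactions is a 1,3-dipolar cycloaddition of an azomethine imine to an alkyne.

Both reactions share one partner and one reacting skeleton. The shared partner on the left-hand side is a terminal alkyne, C5 triple-bonded to C8, and C5 carries a methylene group that bears a methyl carbonate. The other left-hand molecule, in the methoxy member and the trifluoromethyl member alike, has the methylene carbon C1 double-bonded to N6. N6 carries a methyl group and a formal positive charge and is bonded to N9, which carries a formal negative charge and an acyl carbonyl group. On the right-hand side of each reaction stands one neutral molecule with a five-membered ring. C1, C5, C8, N9 and N6 make up that ring. Two bonds are new there: C1-C5 and N9-C8. As drawn, none breaks outright: C1-N6 drops to a single bond, and C5-C8 stands as a double bond. The formal charges on N6 and N9 are gone. The one group that changes sits on the carbonyl carbon bonded to N9: methoxy in the methoxy member, trifluoromethyl in the trifluoromethyl member. On both sides of each reaction, that group stands one atom away from N9, with the carbonyl carbon between them.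

The four numbers rest on the structures optimised at B3LYP-D3(BJ)/def2-SVP; lower means more negative or less positive, and a lower member is named only where the two differ by more than 1.0 kcal/mol; the four reaction energies are electronic energies, computed for the gas phase; either member's reaction energy is a difference between the separate, relaxed molecules of the two sides: right-hand side less left-hand side.

At B3LYP/def2-SVP the reaction energy of the methoxy member is -65.3 kcal/mol and that of the trifluoromethyl member -56.4 kcal/mol, so that the methoxy member lies 8.9 kcal/mol lower.

The reaction energies at B3LYP-D3(BJ)/def2-SVP are -72.5 kcal/mol (the methoxy member) and -64.3 kcal/mol (the trifluoromethyl member): the methoxy member is lower in reaction energy by 8.2 kcal/mol.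

The trifluoromethyl member's reaction energy less the methoxy member's equals the energy of an exchange on paper, in which the trifluoromethyl member's reaction runs forwards and the methoxy member's backwards.

The methoxy member's reaction energy shifts by -7.2 kcal/mol between B3LYP/def2-SVP and B3LYP-D3(BJ)/def2-SVP; the trifluoromethyl member's shifts by -7.9 kcal/mol: the difference goes from +8.9 kcal/mol to +8.2 kcal/mol, a change of 0.7 kcal/mol.

For 263 counted pairs from 257 reactions of the class, this change of level shifts a reaction energy by 7.6 kcal/mol and the difference within a pair by 0.6 kcal/mol, median sizes; in eight pairs out of ten the difference changes by at most 0.9 kcal/mol; a lower member is named at B3LYP/def2-SVP in 214 pairs; at B3LYP-D3(BJ)/def2-SVP that member stays lower in 193, gives way in none, and the call is too close in 21; this pair was itself counted for the class.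

In the case of one more pair from this class, take the difference as it stands at B3LYP/def2-SVP and use that value at B3LYP-D3(BJ)/def2-SVP: eight pairs out of ten stay within 0.9 kcal/mol; the ranking is kept in 193 of 214 ranked pairs; for a single reaction energy the median shift is 7.6 kcal/mol: at least twice a difference's 0.6 kcal/mol; what is measured is the change of level, not the error of either level.

This pair's own difference changes by 0.7 kcal/mol between the two settings, within the rule's 0.9 kcal/mol; at B3LYP/def2-SVP as at B3LYP-D3(BJ)/def2-SVP, the lower reaction energy belongs to the methoxy member.

How often such an estimate holds was counted on some computed cases of the class; for further cases it may hold less often.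

B3LYP-D3(BJ)/def2-SVP puts the reaction energies too low: on the same geometries ωB97M-V/def2-TZVP gives -70.3 kcal/mol for the methoxy member and -61.2 kcal/mol for the trifluoromethyl member.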